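The bonds to be made and broken, read off `[NH:9]=[CH2:3].CC(C)[CH:8]([NH2:6])[CH2:1]O>>O[CH2:1][CH2:3][NH2:9].[H]/[N:6]=[CH:8]/C(C)C`, are C1-C3 and N9-H6, which are made, and C8-C1 and N6-H6, which are broken. The steps of one class all share one pattern of changing bonds between the same elements; in this step a carbon-carbon bond forms, a hydrogen-nitrogen bond forms, a carbon-carbon bond breaks, a hydrogen-nitrogen bond breaks, a carbon-nitrogen single bond becomes a double bond and a carbon-nitrogen double bond becomes a single bond; the members are steps that start from two molecules, taken from a public data set and computed anew. Membership goes by the changing bonds and by which of them share an atom, not by what else the molecules bear; the largest member has 10 non-hydrogen atoms. `[NH:9]=[CH2:3]` is methanimine: C3 is a methylene carbon double-bonded to N9, and N9 bears one hydrogen. `CC(C)[CH:8]([NH2:6])[CH2:1]O` is an amino alcohol: C8 bears the primary amino group of N6, an isopropyl group, one hydrogen and C1, and C1 is a methylene carbon with a hydroxyl group. H6 is one of the two hydrogens on N6. C1, with its hydroxyl group, changes its partner from C8 to C3, and H6 changes its partner from N6 to N9. C8-N6 rises to a double bond, and C3-N9 drops to a single bond. At the saddle point, C1, C3, N9, H6, N6 and C8 form a ring of six atoms. New in the aminoethanol `O[CH2:1][CH2:3][NH2:9]` is C1-C3, which joins the hydroxyl-bearing carbon to C3; N9 there is an amino nitrogen with two hydrogens, the former H6 among them. New in the imine `[H]/[N:6]=[CH:8]/C(C)C` is the double bond C8-N6: C8 bears the isopropyl group and one hydrogen, and N6 bears one hydrogen. One level throughout, B3LYP-D3(BJ)/def2-SVP, geometries and harmonic frequencies included; 298.15 K, ideal gases at 1 atm each; in this class two molecules meet at the saddle point; each barrier is taken from the separated molecules. A free energy of activation holds more than the electronic barrier: the changes in zero-point energy and thermal enthalpy, and the entropy change times minus the temperature. This step's barrier: 64.5 kcal/mol in electronic energy, 74.4 kcal/mol in free energy; the correction is +9.9 kcal/mol. By itself the entropy term is +12.1 kcal/mol: two molecules that moved freely are one unit at the saddle point, and that motion is now vibration. Counted over 91 of the class's steps, the correction has a median of +10.5 kcal/mol; the middle four fifths reach from +8.4 kcal/mol to +11.7 kcal/mol; the step told here lies inside that range. With 10.5 kcal/mol added, the electronic barrier met the barrier in free energy within 2.1 kcal/mol in at least four of five counted steps; the same serves for a further step of the class. Tried on this step: 64.5 kcal/mol and 10.5 kcal/mol add up to 75.0 kcal/mol; the calculation gives 74.4 kcal/mol: 0.6 kcal/mol off, inside the margin.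

How often such an estimate holds was counted on some computed cases of the class; for further cases it may hold less often.

B3LYP-D3(BJ)/def2-SVP puts this step's electronic barrier too low: on the same geometries ωB97M-V/def2-TZVP gives 77.9 kcal/mol.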